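The ring of atoms in which the bonds change lies within this reaction: `COc1ccc([C:6](=[CH2:8])[CH2:2][O:1][C:5](SC)=[S:7])cc1>>COc1ccc([C:6]([CH2:8][S:7][C:5](SC)=[O:1])=[CH2:2])cc1`. Six atoms make it up, and in order around it they are O1, C2, C6, C8, S7 and C5; at the saddle point this ring has the boat shape. The reactant is a xanthate ester. Its thiocarbonyl carbon C5 bears a methylthio group, a double bond to the sulfur S7 and a single bond to the oxygen O1. O1 is joined to the methylene carbon C2, and C2 to C6, the middle carbon of an allyl unit whose double bond runs from C6 to the terminal methylene C8. C6 also carries a para-methoxyphenyl group, the one substituent on the allyl part. In the step as drawn, the new bond S7-C8 forms and O1-C2 breaks. C5-O1 rises to a double bond and S7-C5 drops to a single bond. On the allyl side, C2-C6 rises to a double bond and C6-C8 drops to a single bond. In the product, C5 is a carbonyl carbon bearing O1 and two sulfur atoms, C8 is a methylene bound to S7, and C2 is the terminal methylene of the new alkene.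

The numbers of 31 reactions of our own computing, each, as drawn, a [3,3] rearrangement of an O-allylic thiono compound to the S-allylic thiolo compound, drawn as one step, stand together on a card (a summary in numbers, counted over reactions of one class) of this reaction's class; all of them start from an O-allylic S-methyl xanthate, N,N-dimethylthionocarbamate, O-methyl thionocarbonate or thionoacetate whose allyl part bears one group, an aromatic ring, on the middle carbon, an O-allyl S-aryl xanthate, or an O-allyl thionoester with an aromatic ring on the thiocarbonyl carbon; for each the path counted is the one that passes through a boat-shaped saddle point. Energies are electronic energies at ωB97M-V/def2-TZVP//B3LYP-D3(BJ)/def2-SVP in the gas phase; a barrier counts from the minimum at the reactant end of the path. The barriers on the card centre on a median of 29.6 kcal/mol and, for eight of ten, stay between 27.4 kcal/mol and 32.3 kcal/mol. Estimating each member by the median of all the others gives a mean absolute error of 1.4 kcal/mol, and 61% of the members come out within two kcal/mol. Made without this reaction, the estimate is 29.5 kcal/mol. The calculation on this reaction itself puts the barrier at 29.8 kcal/mol. This barrier lies inside the span in which eight of ten of the card's barriers lie. Estimate and calculation lie 0.3 kcal/mol apart, the estimate too low; on the mean the card errs by 1.4 kcal/mol, so this miss is the smaller. At the saddle point, for S7-C8 eight of ten of the card's reactions have 2.49 Å to 2.61 Å, the card estimates 2.54 Å, and the calculation gives 2.57 Å; for O1-C2 eight of ten of the card's reactions have 1.84 Å to 1.91 Å, the card estimates 1.89 Å, and the calculation gives 1.92 Å.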